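The bonds at stake in `N#C[C@H:1]1[C:8](=O)[CH:2]=[C:6]1c1ccco1>>N#C/[CH:1]=[C:6](/c1ccco1)[CH:2]=[C:8]=O` are C8-C1, C8-C2, C6-C1 and C2-C6. The reactant, `N#C[C@H:1]1[C:8](=O)[CH:2]=[C:6]1c1ccco1`, is a cyclobutenone: a four-membered carbon ring that holds a ketone and a double bond. Going round the ring, C1 is joined to C8, C8 to C2, C2 to C6, and C6 back to C1. C8 is the carbonyl carbon, C2 and C6 share the ring double bond, C6 carries the furan ring, and C1 carries the cyano group and one hydrogen. The product, `N#C/[CH:1]=[C:6](\[CH:2]=[C:8]=O)c1ccco1`, is an open chain that ends in a ketene. Its atoms are the same as those of the reactant, so the step is an isomerisation. C8-C1 breaks, and this is the one bond that disappears outright; no pair of atoms becomes newly bonded. The three remaining changes are changes of order. C8-C2 rises to a double bond, and C8 now stands between two double bonds, the one to C2 and the one to its oxygen: this is the ketene. C6-C1 rises to a double bond. C2-C6 drops to a single bond. The carbon skeleton is therefore a chain running C1, C6, C2, C8, with the cyano group on one end and the ketene oxygen on the other. C1 is a stereocentre in the reactant as drawn. In the product C1 is an alkene carbon, and the stereocentre is replaced by a defined double-bond geometry, with the cyano group and the furan ring drawn on opposite sides of C6-C1. None of the bonds inside the furan ring or the cyano group stands among those that change.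

No structure was relaxed in a solvent: each number there rests on single points at the gas-phase geometries and is set against the gas phase; energies are electronic, at B3LYP-D3(BJ)/def2-SVP, the barrier counted from the minimum at the reactant end of the path; 0.5 kcal/mol or less counts as about the same. The calculation gives a barrier of 20.7 kcal/mol in the gas phase for this ring opening. The hydrogen on C1 stays on that atom in the product, as does the one on C2. In the conductor-like model acetonitrile lowers the barrier by 0.4 kcal/mol and toluene lowers it by 0.1 kcal/mol: both count as about the same as in the gas phase. In SMD acetonitrile lowers the barrier by 0.1 kcal/mol and toluene raises it by 0.3 kcal/mol: both count as about the same as in the gas phase. Which of the two continuum models is used, the conductor-like one or SMD, moves the barrier by no more than 0.5 kcal/mol for either solvent. Charges are IAO charges. The labelled atoms are the ring carbons C1, C2, C6 and C8 of the reactant as drawn, and the bonds that change among them are C8-C1, which breaks, C8-C2 and C6-C1, which rise to double bonds, and C2-C6, which drops to a single bond. At the transition state the labelled atoms bear 0.23 e more charge, signs aside, than at the reactant end of the path. In every 100 steps computed alike whose labelled atoms bear over 0.10 e more charge, signs aside, at the transition state, acetonitrile in the conductor-like model lowers the barrier in 64, raises it in 16 and leaves it about the same in 20: this step belongs to the 20 with about the same barrier; in SMD acetonitrile leaves this step's barrier about the same.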